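`CN(C)C(=O)[CH:1]=[N+:6]=[N-:4].FC(F)(F)[C:3]#[CH:9]>>CN(C)C(=O)[C@@H:1]1[N:6]=[N:4][C:3](C(F)(F)F)=[CH:9]1`

`c1ccc([CH:1]=[N+:6]=[N-:4])cc1.FC(F)(F)[C:3]#[CH:9]>>FC(F)(F)[C:3]1=[CH:9][C@@H:1](c2ccccc2)[N:6]=[N:4]1`

Read from left to right, both reactions drawn here are of one class: each is a 1,3-dipolar cycloaddition of a diazo compound to an alkyne.

The single change between the two structures is the group on C1: the dimethylcarbamoyl member has a carbonyl carbon there, bearing the oxygen and a nitrogen with two methyl groups, and the phenyl member has a benzene ring joined through one of its carbons. Everything else in the drawings is common to both. Each diazo compound holds a chain of three atoms: C1, which also bears one hydrogen, is double-bonded to N6, which has a positive formal charge, and N6 is double-bonded to the terminal N4, which has a negative formal charge. The partner in both members is the same terminal alkyne, with a triple bond C9-C3; C9 bears a hydrogen and C3 bears a trifluoromethyl group. Two bonds form: C1-C9 and N4-C3. No bond is drawn as breaking. C1-N6 drops to a single bond and C9-C3 drops to a double bond, while N6-N4 is drawn double on both sides of the arrow. The changed group stands on C1, an atom that gains a bond. Each product is a ring of five atoms, C1, N6, N4, C3 and C9, with double bonds at N6-N4 and C9-C3. In it, C1 carries its hydrogen and the changed group, C3 the trifluoromethyl group and C9 its hydrogen.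

No lower barrier is named where the two lie within 1.0 kcal/mol; the level B3LYP-D3(BJ)/def2-SVP and the gas phase hold for every barrier here; each structure is optimised at B3LYP-D3(BJ)/def2-SVP, and the harmonic frequencies are computed on it at the same level; the zero of both barriers is the separated molecules; the free energies are for 298.15 K, each molecule taken as an ideal gas at 1 atm; the free energy, unlike the electronic energy, counts that two separate molecules give up free motion to reach one saddle point.

In electronic energy the calculation gives 11.2 kcal/mol for the dimethylcarbamoyl member and 8.4 kcal/mol for the phenyl member: the two lie 2.8 kcal/mol apart, and the phenyl member has the lower barrier.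

The dimethylcarbamoyl member comes to a barrier of 23.9 kcal/mol in free energy, the phenyl member to one of 20.6 kcal/mol; the gap is 3.3 kcal/mol, and the lower barrier is the phenyl member's.

With the change of the kind of energy the dimethylcarbamoyl member's barrier moves by +12.7 kcal/mol and the phenyl member's by +12.2 kcal/mol; the gap, the phenyl member's barrier less the dimethylcarbamoyl member's, goes from -2.8 kcal/mol to -3.3 kcal/mol: a move of 0.5 kcal/mol.

Among 327 counted pairs that 313 reactions of the class form, a gap moves by 0.6 kcal/mol in the median where a barrier moves by 12.8 kcal/mol (sizes alone), and by 1.1 kcal/mol or less in eight pairs of ten; of the 226 pairs whose gap is called in electronic energy, the order is kept in free energy by 196, turned round by none and too close to call for 30; this pair is among those counted.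

Should a further pair of this class come up, the gap in electronic energy carries over to free energy as it is, within 1.1 kcal/mol in eight cases of ten; against a gap's 0.6 kcal/mol, a barrier's own median move is 12.8 kcal/mol: twice as much or more; none of these numbers says how accurate the harmonic treatment is.

This pair's gap moves by 0.5 kcal/mol, within the 1.1 kcal/mol that eight of ten keep; and the order stands: the lower barrier is the phenyl member's in electronic energy and in free energy.

How often such an estimate holds was counted on some computed cases of the class; for further cases it may hold less often.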